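`[CoH:5]<-1(<-[C-:6]#[O+])(<-[C-]#[O+])(<-[CH2:2]=[CH:3]1[C@@]1(C)[C@H](C(=C)COC(=O)c2ccncc2)C[C@@H](CC1)C(C)=C)<-[P:4](C)(C)c1ccccc1`

Both sides of this step keep the six-membered ring, the methyl group on its quaternary carbon, the isopropenyl group and the side chain that ends in a pyridine ester. The moving part is the vinyl group on that quaternary carbon, C2 and C3, together with the hydride H5 on Co5. The step is this: `[CoH:5]<-1(<-[C-:6]#[O+])(<-[C-]#[O+])(<-[CH2:2]=[CH:3]1[C@@]1(C)[C@H](C(=C)COC(=O)c2ccncc2)C[C@@H](CC1)C(C)=C)<-[P:4](C)(C)c1ccccc1>>[Co:5](<-[C-]#[O+])([C@@H:3]([CH3:2])[C@]1(C)CC[C@H](C[C@H]1C(=C)COC(=O)c1ccncc1)C(C)=C)(<-[P:4](C)(c1ccccc1)C)<-[C-:6]#[O+]`. Arrows in the drawing mark ligand atoms that lend electrons to the metal, and neighbouring carbons with arrows are held side-on as one unit. The coordinates and energies were computed with OrbMol v2, which is a neural network potential; OrbMol v2 imitates ωB97M-V/def2-TZVPD, and a small network taught at this level on similar steps corrected geometries and energies alike. In the starting complex Co5 carries dimethylphenylphosphine and two carbon monoxide ligands. Co5 also carries the hydride H5 and the side-on vinyl group. The drawing shows an insertion of an alkene into a cobalt-hydrogen bond that gives the branched alkyl. In the end drawing, Co5 sits on C3, the ring-side carbon of the old vinyl group, and C2 has become a methyl group. C2-H5 forms, and Co5-H5 and Co5-C2 pass into an agostic contact. At the end H5 and C2 are held by Co5 in an agostic contact, which the drawing does not show. On Co5, P4 starts beside H5, and at the end it still stands beside H5. This is one step of the cycle, from a complex taken as already formed. All three points were calculated with paired spins, as a singlet.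

The forecaster was given the structures, the type of step, the method and a remark on the start, but no number. The forecaster read the start as a saturated metal and the end as an unsaturated alkyl, probably held by a weak agostic contact from the new methyl group. It reasoned that a cobalt-hydrogen bond and the donation from the alkene were traded for a carbon-hydrogen bond and a cobalt-carbon bond, an exchange usually mildly downhill for cobalt carbonyl hydrides, with the gain limited by the electron pair lost at the metal. It judged that the metal ending on C3, a secondary carbon next to a quaternary ring carbon, crowded the phosphine and carbonyls and weakened the new bond, leaving only a little downhill drive. It expected the barrier to include turning the alkene into the plane of the cobalt-hydrogen bond, at some cost in back-donation. It reasoned that the phosphine beside H5 enriched the metal and held the hydride somewhat more tightly, while its bulk and the quaternary centre resisted the turn, though it took hydride migration itself as easy. It placed the saddle point fairly early and reactant-like, and expected Co5-H5 to stretch only a little while C2-H5 stayed long, with the hydrogen near the metal throughout.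

Now the calculated path, taken in the order a chemist reads it: energy, then the hydrogen, then the metal. The measure is gas-phase electronic energy, from the starting form. The insertion has to clear an 8.5 kcal/mol barrier. The path was traced from one initial conformer. On the barrier the forecaster gave 12.0 kcal/mol, which is 3.5 kcal/mol too high. The end lies 1.2 kcal/mol below the start. The guess for end minus start, -4.0 kcal/mol, lay 2.8 kcal/mol too low. From the end, the alkyl faces a return barrier of 9.7 kcal/mol.

How far has H5 moved at the top of the climb? At the saddle point C2-H5 is 1.62 Å, in the product form 1.17 Å. For C2-H5 in the transition state the forecast stood at 1.70 Å, 0.08 Å too long. What happens to the bond it leaves? Co5-H5 passes from 1.47 Å in the reactant form to 1.49 Å in the transition structure and to 1.71 Å in the product form. The guess of 1.55 Å for Co5-H5 at the saddle point lay 0.06 Å too long. And the carbon that receives it? Co5-C2 goes from 2.06 Å in the reactant form to 2.09 Å in the transition state and to 2.18 Å in the product form. In the reactant form C3-C2 is 1.40 Å, at the transition state 1.41 Å, in the product form 1.50 Å. How does C3 take up the metal? At the saddle point Co5-C3 is 2.08 Å, in the product form 1.98 Å. The angle C3-Co5-H5 is 84° in the transition state. The alkene starts turned across the bond from Co5 to H5 and has not fully lined up at the transition state. What do the spectator ligands do? Co5-P4 is 2.18 Å in the reactant form, 2.20 Å at the saddle and 2.22 Å in the product form. Co5-C6 runs from 1.79 Å through 1.76 Å in the transition structure to 1.75 Å.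

Anyone reusing this step needs the closing remarks. Zero-point energy is left out of the electronic energies, while a hydrogen moves in this step. Forms with the ligands rearranged were not computed. No other reactive group of the molecule was tried. The calculation did not choose which carbon ends on cobalt; the drawing set it.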